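Take `C[C:5](C)=[O+:2][O-:4].COCC[OH:3]>>COCC[O:3][C:5](C)(C)[O:2][OH:4]`: C5-O3 and O4-H3 have to be made, and O3-H3 has to be broken. The step drawn here, read from left to right, is an addition of the O-H bond of a single water or alcohol molecule across a carbonyl oxide, computed in the gas phase.

On the left stand two molecules. The carbonyl oxide `C[C:5](C)=[O+:2][O-:4]` is a chain of three heavy atoms, C5, O2 and O4, with C5 carrying two methyl groups and a double bond to O2. O2 bears the formal plus charge, and O4, at the end of the chain, bears the formal minus charge. The alcohol `COCC[OH:3]` is a two-carbon chain with a methoxy group at one end and the hydroxyl group, O3 and H3, at the other.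

On the right stands one molecule, `COCC[O:3][C:5](C)(C)[O:2][OH:4]`. Its C5 has four single bonds: two to the methyl carbons, one to O2 and one to O3. C5-O2 drops to a single bond. O3 now joins the two-carbon chain to C5. H3 passes from O3 to O4, and the atoms O2, O4 and H3 form a hydroperoxide group on C5. The product is drawn with no formal charges.

Reaction energies are differences between the separate, relaxed molecules of the two sides; one set of geometries, optimised at B3LYP-D3(BJ)/def2-SVP, serves both levels; the energies are electronic, in the gas phase. At B3LYP/def2-SVP this step's reaction energy is -41.7 kcal/mol; at B3LYP-D3(BJ)/def2-SVP it is -47.5 kcal/mol: a shift of -5.8 kcal/mol. For this class (95 counted steps), the shift has its median at -4.5 kcal/mol; -6.9 kcal/mol to -2.8 kcal/mol holds eight of ten; among those counted, this step lies inside that span. With a further step of this class in hand, its reaction energy at B3LYP/def2-SVP less 4.5 kcal/mol stands for the one at B3LYP-D3(BJ)/def2-SVP, allowing 2.4 kcal/mol, that span's farthest reach from its median; it is the shift's spread that the margin measures: how near either level comes to the true value is another matter. Worked on this step, -41.7 kcal/mol less 4.5 kcal/mol makes -46.2 kcal/mol, against -47.5 kcal/mol at B3LYP-D3(BJ)/def2-SVP, 1.3 kcal/mol away, inside the margin.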